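Could you walk me through how this sulfine and this sulfur-bearing alkene join up, one bond at a time?

Gladly, and we will take it slowly, starting with the drawing itself: `Clc1ccccc1/[CH:6]=[S+:1]/[O-:2].CS[CH:5]=[CH2:8]>>CS[C@H:5]1[O:2][S:1][C@H:6](c2ccccc2Cl)[CH2:8]1`.

Read the left partner atom by atom. C6 carries one hydrogen and a chlorophenyl ring, with the chlorine on the ring carbon next to the one joined to C6. C6 is double-bonded to S1, S1 carries the formal plus charge, and O2, bonded to S1, carries the formal minus charge. In the second partner, the methylthio group sits on C5, and C8 is a methylene end, double-bonded to C5.

Now compare the right side. The product has a five-membered ring running through O2, S1, C6, C8 and C5, and it carries no formal charges. The chlorophenyl ring stays on C6 and the methylthio group stays on C5, so these two groups end up on the two ring carbons flanking the new ring methylene C8.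

Two bonds form: C6-C8 and O2-C5. C6-S1 drops to a single bond, and so does C8-C5.

The step drawn here, read from left to right, is a 1,3-dipolar cycloaddition of a sulfine (a thiocarbonyl oxide) to an alkene.

The reacting atoms form a ring of five atoms at the transition state, and this is the exo path, with the methylthio group as the reference group.

Now we can turn to the calculation. Throughout, energies are given in electronic energy at B3LYP-D3(BJ)/def2-SVP in the gas phase, unless something else is named, and a barrier is counted from the complex of the two partners. For the bonds, by bond order is meant the Wiberg bond order in the IAO basis.

Where on the way does the transition state lie? The transition state comes at 40% of the stretch of the path in which the bonds change.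

Look at C6-C8 and O2-C5 at that saddle point: at 40% of the stretch of the path in which the bonds change the electronic energy at B3LYP-D3(BJ)/def2-SVP in the gas phase is 12.9 kcal/mol above the complex of the two partners, with C6-C8 at 2.04 Å (bond order 0.48), O2-C5 at 2.41 Å (0.23).

In the calculation, the climb to this saddle point comes out as a 12.9 kcal/mol barrier in electronic energy above the complex of the two partners at B3LYP-D3(BJ)/def2-SVP in the gas phase. Beside it stands an 18.9 kcal/mol barrier in electronic energy above the complex of the two partners at ωB97M-V/def2-TZVP//B3LYP-D3(BJ)/def2-SVP in the gas phase.

How much of their change in bond order have the two forming bonds made by then? The two forming bonds have made 35% of their change in bond order at the transition state, on average: by that measure (under 40% early, over 60% late) it is early; where it lies on the way, in per cent of the stretch, is another measure.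

Do C6-C8 and O2-C5 change together, or one after the other? Along the path O2-C5 lags behind C6-C8.

Where does each of them reach half of its change? C6-C8 reaches half of its change at 41% of the stretch of the path in which the bonds change, and O2-C5 reaches half of its change at 66% of that stretch.

Along the path the bonds change in one stage.

Now take C6-C8 and O2-C5 once more: at 99% of the stretch of the path in which the bonds change the electronic energy at B3LYP-D3(BJ)/def2-SVP in the gas phase is 24.5 kcal/mol below the complex of the two partners, with C6-C8 at 1.54 Å (bond order 0.98), O2-C5 at 1.55 Å (0.88).

At 99% of that stretch the path is not yet at its end: the energy there lies 8.6 kcal/mol above the minimum at the product end of the path. The calculation gives a reaction energy in electronic energy between the minima at the two ends of the path at B3LYP-D3(BJ)/def2-SVP in the gas phase that comes to -33.1 kcal/mol.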